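`CC(C)/[CH:8]=[S+:2]/[O-:3].C[C:4]#[CH:9]>>CC(C)[C@H:8]1[S:2][O:3][C:4](C)=[CH:9]1`

`CC(C)/[CH:8]=[S+:2]/[O-:3].c1coc([C:4]#[CH:9])c1>>CC(C)[C@H:8]1[S:2][O:3][C:4](c2ccco2)=[CH:9]1`

Taken from left to right as drawn, the one reaction is a 1,3-dipolar cycloaddition of a sulfine (a thiocarbonyl oxide) to an alkyne and so is the other.

The methyl member and the 2-furyl member both start from the same sulfine on the left-hand side: C8 carries an isopropyl group and a hydrogen and is double-bonded to S2, and S2 carries O3, with a plus charge drawn on sulfur and a minus charge on oxygen. Beside it stands a terminal alkyne, with C9 as the end carbon bearing its hydrogen and C4 as the inner carbon. The right-hand side of each reaction is a single molecule, a ring of five atoms running C8, S2, O3, C4, C9 and back to C8, drawn with no formal charges. The ring has two new bonds: C8-C9 forms and O3-C4 forms. C8-S2 drops to a single bond, and C9-C4 drops to a double bond. The one group that is changed stands on C4: a methyl group in the methyl member, a 2-furyl group in the 2-furyl member. On the left-hand side, that group sits on an alkyne carbon; on the right-hand side, it sits on the ring carbon bonded to O3 and double-bonded to C9. On both sides, it stands directly on an atom whose bonds change.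

Two reaction energies within 1.0 kcal/mol of each other are too close to call; otherwise the more negative one is named as the lower; either member's reaction energy is a difference between the separate, relaxed molecules of the two sides: right-hand side less left-hand side; the four numbers rest on the structures optimised at B3LYP-D3(BJ)/def2-SVP; what is compared throughout is the electronic reaction energy in the gas phase.

The reaction energies at B3LYP-D3(BJ)/def2-SVP are -66.8 kcal/mol (the methyl member) and -68.0 kcal/mol (the 2-furyl member), so that the 2-furyl member lies 1.2 kcal/mol lower.

For the reaction energy at ωB97M-V/def2-TZVP the calculation returns -54.2 kcal/mol for the methyl member and -55.5 kcal/mol for the 2-furyl member; the 2-furyl member's reaction energy is the lower of the two, by 1.3 kcal/mol.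

Run the 2-furyl member's reaction forwards and the methyl member's backwards, on paper: the energy of that exchange is the 2-furyl member's reaction energy less the methyl member's.

Putting ωB97M-V/def2-TZVP in place of B3LYP-D3(BJ)/def2-SVP shifts the methyl member's reaction energy by +12.6 kcal/mol and the 2-furyl member's by +12.5 kcal/mol; the difference was -1.2 kcal/mol and becomes -1.3 kcal/mol: a change of 0.1 kcal/mol.

In this class, where 566 pairs of 461 reactions are counted, 0.6 kcal/mol is the median size of a difference's change, 11.6 kcal/mol that of a reaction energy's shift; in eight pairs out of ten the change is 1.8 kcal/mol or less; 435 pairs can be ranked at B3LYP-D3(BJ)/def2-SVP, and at ωB97M-V/def2-TZVP the ranking is unchanged in 374, reversed in none and lost, as too close, in 61; this pair is part of that count.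

On a further pair from this class, estimate the difference at ωB97M-V/def2-TZVP by the one at B3LYP-D3(BJ)/def2-SVP; eight times out of ten the two lie within 1.8 kcal/mol; in 374 of the 435 ranked pairs the lower member stays the same; one reaction energy alone shifts by 11.6 kcal/mol in the median, at least double the 0.6 kcal/mol of a difference; whether either level is right in itself, these counts do not say.

For this pair the rule is off by 0.1 kcal/mol, a miss within the 1.8 kcal/mol that covers eight pairs in ten; the 2-furyl member stays the lower member, at B3LYP-D3(BJ)/def2-SVP and at ωB97M-V/def2-TZVP.

How often such an estimate holds was counted on some computed cases of the class; for further cases it may hold less often.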